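In `O=C(C(F)(F)F)[C:6]#[N+:9][S-:7].C[CH:2]=[O:3]>>C[C@H:2]1[S:7][N:9]=[C:6](C(=O)C(F)(F)F)[O:3]1`, a trifluoroacetyl group stands on C6 of the nitrile sulfide, and a methyl group and a hydrogen stand on C2 of acetaldehyde. The step drawn here, read from left to right, is a 1,3-dipolar cycloaddition of a nitrile sulfide to a carbonyl group. The nitrile sulfide `O=C([C:6]#[N+:9][S-:7])C(F)(F)F` is a chain running from C6 through N9 to S7: C6-N9 is drawn as a triple bond, N9 bears a formal positive charge, and S7, at the end of the chain, bears a formal negative charge. Acetaldehyde, `C[CH:2]=[O:3]`, has O3 double-bonded to C2. The product, `C[C@@H:2]1[O:3][C:6](C(=O)C(F)(F)F)=[N:9][S:7]1`, holds a five-membered ring of two carbons, one oxygen, one sulfur and one nitrogen, and it carries no formal charge. Two bonds are new on the product side, C6-O3 and S7-C2. No link between two atoms is gone: C6-N9 is drawn as a double bond in the product, and O3-C2 as a single bond. In the product, C6 bears O3, N9 and the trifluoroacetyl group. C2 bears the methyl group, the hydrogen, O3 and S7, and it is drawn as a stereocentre of defined configuration. The energies are electronic, in the gas phase; each reaction energy is taken between the separate, relaxed molecules of the two sides; one set of geometries, optimised at B3LYP-D3(BJ)/def2-SVP, serves both levels. The reaction energy of this step is -28.7 kcal/mol at B3LYP/def2-SVP, -34.6 kcal/mol at B3LYP-D3(BJ)/def2-SVP; that is a shift of -5.9 kcal/mol. Within the class, over 63 counted steps, the median shift is -7.3 kcal/mol, with eight of ten between -9.4 kcal/mol and -5.6 kcal/mol; this step is among those counted and lies inside that span. For a further step of this class, the estimate of the reaction energy at B3LYP-D3(BJ)/def2-SVP is the value at B3LYP/def2-SVP less 7.3 kcal/mol, give or take 2.1 kcal/mol, as far as that span reaches from the median; that margin is on the change of level alone. Worked on this step, -28.7 kcal/mol less 7.3 kcal/mol makes -36.0 kcal/mol; at B3LYP-D3(BJ)/def2-SVP the calculation gives -34.6 kcal/mol, a gap of 1.4 kcal/mol, inside the margin. For steps of this kind the more reliable ωB97M-V/def2-TZVP puts the reaction energy about 10 kcal/mol lower than B3LYP-D3(BJ)/def2-SVP does, which would make it about -45 kcal/mol for this step.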